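In `CN(C)C(=O)C[S:1][O:5][CH2:7][C:9]#[CH:6]>>CN(C)C(=O)C[S@@:1]([CH:6]=[C:9]=[CH2:7])=[O:5]`, the bond to be made is C6-S1 and the bond to be broken is C7-O5. As drawn, from left to right, this step is a [2,3]-sigmatropic rearrangement of a propargylic sulfenate to an allenyl sulfoxide. The reactant `[CH:6]#[C:9][CH2:7][O:5][S:1]CC(=O)N(C)C` is an open chain. Its sulfur, S1, has two neighbours: O5 and the methylene carbon of a side chain that runs on to the carbonyl carbon of a dimethylamide group. O5 links S1 to C7, a methylene carbon, and C7 is attached to C9, the inner carbon of a terminal alkyne. The outer alkyne carbon, C6, bears one hydrogen. The five reacting atoms thus lie in one line, in the order S1, O5, C7, C9, C6, and the two ends of that line, S1 and C6, are the atoms to be joined. At the saddle point these atoms form a ring of five atoms. Beyond the bond made and the bond broken, three bonds change as drawn. O5-S1 rises to a double bond. C9-C7 rises to a double bond. C6-C9, a triple bond in the reactant, stands as a double bond in the product. The dimethylamide group and the methylene that links it to S1 stand outside these changes. The product `[CH2:7]=[C:9]=[CH:6][S@@:1](=[O:5])CC(=O)N(C)C` has a sulfoxide sulfur, S1, drawn as a stereocentre, which carries O5, the side-chain methylene and the allene through C6; C7 is now the terminal methylene of that allene.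
Counted from the reactant at its lowest located minimum: electronic energies, gas phase, geometries from B3LYP-D3(BJ)/def2-SVP throughout. 21.1 kcal/mol at B3LYP-D3(BJ)/def2-SVP, 16.0 kcal/mol at B3LYP-D3(BJ)/def2-TZVP: this step's barrier moves by -5.1 kcal/mol between the two. Over 66 steps of the class, computed alike, that change has a median of -5.2 kcal/mol; its middle eight tenths run from -6.0 kcal/mol to -4.3 kcal/mol: this step lies inside that span. What to allow for on a next step of this class computed alike: 0.9 kcal/mol around the barrier at B3LYP-D3(BJ)/def2-SVP with the class's median added, as in eight of ten or more of these steps. This step's own sum, 15.9 kcal/mol, misses its barrier at B3LYP-D3(BJ)/def2-TZVP by 0.1 kcal/mol: within the allowance; with nothing added the two barriers lie 5.1 kcal/mol apart; this step is itself among the 66 steps counted.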